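I read the bonds to make and break off the drawing: `N#C[C:8](=[CH2:9])[CH-:5][N+:6]#[C:4]c1ccncc1>>N#C[C:8]1=[CH:5][N:6]=[C:4](c2ccncc2)[CH2:9]1`. One new bond forms, C4-C9. No bond breaks. C8-C9 drops to a single bond. C5-C8 rises to a double bond. C4-N6 is drawn triple on the left and double on the right. On the left, C5 carries the formal minus and N6 the formal plus; on the right, both charges are gone. The product holds a five-membered ring of C4, N6, C5, C8 and C9. The pyridyl group stays on C4, the cyano group on C8.

As drawn, from left to right, this step is a 1,5-electrocyclisation of a C-vinyl nitrile ylide.

Now I commit to a plan. The saddle point and the minima on both sides are optimised at B3LYP-D3(BJ)/def2-SVP. Every other level is a single point on those structures. How high is the barrier at the geometry's own level? How much does the number differ at each other level?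

The level is B3LYP-D3(BJ)/def2-SVP in the gas phase, the energies are given in electronic energy and a barrier is counted from the reactant at its lowest located minimum, unless something else is named. I start at the geometry's own level, where the step has a barrier of 13.2 kcal/mol at B3LYP-D3(BJ)/def2-SVP in the gas phase, in electronic energy, above the reactant at its lowest located minimum. The two end points carry a -44.8 kcal/mol reaction energy at B3LYP-D3(BJ)/def2-SVP in the gas phase, in electronic energy, between the reactant and the product, each at its lowest located minimum.

Next I note a barrier of 14.3 kcal/mol at B3LYP/def2-SVP//B3LYP-D3(BJ)/def2-SVP in the gas phase, in electronic energy, above the reactant at its lowest located minimum. The end points now carry a -43.8 kcal/mol reaction energy at B3LYP/def2-SVP//B3LYP-D3(BJ)/def2-SVP in the gas phase, in electronic energy, between the reactant and the product, each at its lowest located minimum. At B3LYP-D3(BJ)/def2-SVP, in electronic energy, the D3(BJ) dispersion term lowers the barrier, counted from the reactant at its lowest located minimum, by 1.1 kcal/mol.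

Now I try a different level on the same basis set. I note a barrier of 12.3 kcal/mol at ωB97X-D/def2-SVP//B3LYP-D3(BJ)/def2-SVP in the gas phase, in electronic energy, above the reactant at its lowest located minimum. The step then carries a -52.9 kcal/mol reaction energy at ωB97X-D/def2-SVP//B3LYP-D3(BJ)/def2-SVP in the gas phase, in electronic energy, between the reactant and the product, each at its lowest located minimum. With B3LYP-D3(BJ)/def2-SVP as the reference, ωB97X-D/def2-SVP//B3LYP-D3(BJ)/def2-SVP moves the barrier, counted from the reactant at its lowest located minimum, by no more than 0.9 kcal/mol, in electronic energy in the gas phase: the two values count as about the same.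

Then comes the other basis set, with two levels, one at a time. For the step I write down a barrier of 13.1 kcal/mol at M06-2X/def2-TZVP//B3LYP-D3(BJ)/def2-SVP in the gas phase, in electronic energy, above the reactant at its lowest located minimum. Its end points stand at a -49.3 kcal/mol reaction energy at M06-2X/def2-TZVP//B3LYP-D3(BJ)/def2-SVP in the gas phase, in electronic energy, between the reactant and the product, each at its lowest located minimum. With B3LYP-D3(BJ)/def2-SVP as the reference, M06-2X/def2-TZVP//B3LYP-D3(BJ)/def2-SVP moves the barrier, counted from the reactant at its lowest located minimum, by no more than 0.1 kcal/mol, in electronic energy in the gas phase: the two values count as about the same.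

Last, the step shows a barrier of 11.5 kcal/mol at PBE0-D3(BJ)/def2-TZVP//B3LYP-D3(BJ)/def2-SVP in the gas phase, in electronic energy, above the reactant at its lowest located minimum. Its end points stand at a -50.7 kcal/mol reaction energy at PBE0-D3(BJ)/def2-TZVP//B3LYP-D3(BJ)/def2-SVP in the gas phase, in electronic energy, between the reactant and the product, each at its lowest located minimum. With B3LYP-D3(BJ)/def2-SVP as the reference, PBE0-D3(BJ)/def2-TZVP//B3LYP-D3(BJ)/def2-SVP gives a barrier, counted from the reactant at its lowest located minimum, that is 1.7 kcal/mol lower, in electronic energy in the gas phase.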